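Both reactants, `COC(=O)O[C:8]1=[CH:3][CH2:5][N:1]=[N:7][C@H:9]1C` and `COC(=O)C[C:8]1=[CH:3][CH2:5][N:1]=[N:7][C@@H:9]1C`, are six-membered rings with a double bond between C3 and C8 and another between N1 and N7. C9 carries a methyl group, and C5 is a methylene carbon. The reaction breaks C5-N1 and C9-N7, which releases dinitrogen and leaves an open diene. In that diene, C3-C8 drops to a single bond, while C5-C3 and C8-C9 rise to double bonds, and in the dinitrogen N1-N7 rises to a triple bond. The one change in the pair is the group on C8, either methoxycarbonyloxy or (methoxycarbonyl)methyl. C8 loses no bond itself, but it is bonded to C9, an atom that loses its bond to nitrogen.

The forecaster reasoned that the (methoxycarbonyl)methyl group would act like a plain alkyl substituent because its ester could not conjugate with the pi system. The forecaster expected the oxygen lone pair of the methoxycarbonyloxy group to conjugate with the pi system forming at the transition state. The forecaster pictured a slight polarisation, with electron density drifting toward the nitrogens and some positive character on C5 and C9. The forecaster held that an oxygen on C8 should stabilise that character at C9 (probably a mistake, as its lone pair would stabilise positive charge at C5 rather than at C9), and that it should strengthen the conjugation of the diene. The forecaster concluded that the methoxycarbonyloxy member would have the lower barrier. It reasoned that a group one atom removed from the breaking bonds would open a restrained gap.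

Unless something else is named, an energy here is an electronic energy at ωB97M-V/def2-TZVP on geometries from B3LYP-D3(BJ)/def2-SVP in the gas phase, and a barrier is counted from the reactant at its lowest located minimum. The blind forecast that the methoxycarbonyloxy member would have the lower barrier holds: the barrier in electronic energy above the reactant at its lowest located minimum at ωB97M-V/def2-TZVP//B3LYP-D3(BJ)/def2-SVP in the gas phase for the (methoxycarbonyl)methyl member, 18.2 kcal/mol, is higher than that for the methoxycarbonyloxy member, 15.8 kcal/mol. On the size of the difference, the blind forecast of 2.0 kcal/mol for the gap by which the methoxycarbonyloxy member would lie below the other, both barriers taken in electronic energy above the reactant at its lowest located minimum at ωB97M-V/def2-TZVP//B3LYP-D3(BJ)/def2-SVP in the gas phase, came out 0.4 kcal/mol too small, which counts as a hit. Computed side by side, the barrier in electronic energy above the reactant at its lowest located minimum at ωB97M-V/def2-TZVP//B3LYP-D3(BJ)/def2-SVP in the gas phase of the (methoxycarbonyl)methyl member lies 2.4 kcal/mol above that of the methoxycarbonyloxy member.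

The transition states come next, with the two breaking bonds of each member read as a pair. Bond orders are Wiberg bond orders in the IAO basis, at B3LYP-D3(BJ)/def2-SVP. C5-N1 at the transition state of the methoxycarbonyloxy member, 1.88 Å, and C9-N7, 1.85 Å, are about the same. C5-N1 and C9-N7 are about equally far along at the transition state of the methoxycarbonyloxy member. C5-N1 at the transition state of the (methoxycarbonyl)methyl member, 1.88 Å, is longer than C9-N7, 1.82 Å. C5-N1 and C9-N7 are about equally far along at the transition state of the (methoxycarbonyl)methyl member. Across the pair, the two members are about the same in the C5-N1 distance, the C9-N7 distance, the mean share of their change in bond order that the two breaking bonds have made and the synchronicity, all at the transition state. In position along the path, the transition state is central in both members.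

The end of the step remains to be seen. The calculation gives a reaction energy for the methoxycarbonyloxy member of -35.2 kcal/mol in electronic energy between the separate, relaxed molecules of the two sides at ωB97M-V/def2-TZVP//B3LYP-D3(BJ)/def2-SVP in the gas phase. The other side of the pair has a reaction energy for the (methoxycarbonyl)methyl member of -34.2 kcal/mol in electronic energy between the separate, relaxed molecules of the two sides at ωB97M-V/def2-TZVP//B3LYP-D3(BJ)/def2-SVP in the gas phase. For comparison, the barrier in electronic energy above the reactant at its lowest located minimum at B3LYP-D3(BJ)/def2-SVP in the gas phase for the (methoxycarbonyl)methyl member, 14.0 kcal/mol, is higher than that for the methoxycarbonyloxy member, 11.9 kcal/mol.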